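`[Cl:2][C:3][Cl:9].CN(C)C(=O)[C:7](C)=[CH2:6]`

Notes to self on the carbene step, written out so I can redo it from the drawing alone.

Start with what sits on the reacting atoms. C3 has two bonds as drawn, one to Cl2 and one to Cl9, and carries no hydrogen. C6 is the bare methylene end of the double bond, with two hydrogens and no other group. C7 is the other end and has no hydrogen at all: it bears a methyl group and the dimethylamide group, with the carbonyl carbon of that group attached straight to C7. The nitrogen of the amide carries two methyl groups, and these stand away from the reacting atoms as drawn.

The whole step as drawn: `[Cl:2][C:3][Cl:9].CN(C)C(=O)[C:7](C)=[CH2:6]>>CN(C)C(=O)[C@:7]1(C)[C@:3]([Cl:2])([Cl:9])[CH2:6]1`.

As drawn, from left to right, this step is an addition of a singlet carbene to an alkene (cyclopropanation).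

Reading the two sides against each other: C3-C6 forms and C3-C7 forms, both to the same carbon, and C6-C7 drops to a single bond. So two bonds form, and no bond is drawn as breaking. The drawn product has a three-membered ring. Its ring carbons keep what they came with: both chlorines on one, the methyl group and the dimethylamide group on another, and two hydrogens on the third.

Now what the structures alone suggested, before any number. From these structures one would expect both new bonds to arise in a single event, with no intermediate between. The forecaster reasoned that an electrophilic carbene should bond first to the less substituted, more nucleophilic carbon. It reasoned that C6 would be that carbon, but mistook the polarity: C6 is the less substituted end, yet as the β carbon of an unsaturated amide it is the electrophilic one. On that mistaken view, C7 was thought to be the carbon depleted by the carbonyl; it was also thought hard to reach with two groups on it. The forecaster concluded that C3-C6 would change before C3-C7, and that the uneven growth of the two bonds would still make up one stage. The dimethylamide group was expected to slow the addition, and the methyl group should add a cost at C7. Those costs were expected to go into the barrier above the complex, set against a strongly exothermic addition. The forecaster reasoned that such a large exothermicity would place the transition state early, with long forming bonds.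

Time for the calculation, and first the conventions to keep in mind when rereading this. For the numbers below, unless something else is named, an energy here is an electronic energy at B3LYP-D3(BJ)/def2-SVP in the gas phase, and a barrier is counted from the complex of the two partners. Charges are IAO charges and bond orders are Wiberg bond orders in the IAO basis.

Three things to follow along the path: where the top lies, how the two new bonds stand there, and what the same two bonds look like beyond it.

Where does the top of the climb lie? The transition state lies at 40% of the stretch of the path in which the bonds change.

How do the two new bonds stand at that point? At 40% of the stretch of the path in which the bonds change the electronic energy at B3LYP-D3(BJ)/def2-SVP in the gas phase is 3.5 kcal/mol above the complex of the two partners, with C3-C6 at 2.53 Å (bond order 0.33), C3-C7 at 2.17 Å (0.30).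

The climb itself comes out as a 3.5 kcal/mol barrier in electronic energy above the complex of the two partners at B3LYP-D3(BJ)/def2-SVP in the gas phase. Beside it stands a 6.9 kcal/mol barrier in electronic energy above the complex of the two partners at ωB97M-V/def2-TZVP//B3LYP-D3(BJ)/def2-SVP in the gas phase.

On the height of the barrier, the blind forecast of 8.0 kcal/mol for the barrier in electronic energy above the complex of the two partners at B3LYP-D3(BJ)/def2-SVP in the gas phase came out 4.5 kcal/mol too high.

The blind forecast that the transition state would be early holds: judged by how far the bond changes have come, the transition state is early.

How do the two new bonds compare in their timing? C3-C6 is half changed at 54% of the stretch of the path in which the bonds change, and C3-C7 is half changed at 53% of that stretch.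

The sequence of the two: the blind forecast that C3-C6 would change before C3-C7 along the path meets numbers that point both ways: the bond orders at the transition state put C3-C6 slightly ahead, while the other measures lean against the forecast and put C3-C7 ahead, though not by enough on every measure for a firm call.

As for the shape of the path, the forecast that the path would run in one stage holds: the path has a single stage.

What do the same two distances look like on the far side of the top? At 75% of the stretch of the path in which the bonds change the electronic energy at B3LYP-D3(BJ)/def2-SVP in the gas phase is 13.0 kcal/mol below the complex of the two partners, with C3-C6 at 2.11 Å (bond order 0.77), C3-C7 at 1.66 Å (0.83).

The point at 75% of that stretch is not the path's end: its energy stands 56.0 kcal/mol above the minimum at the product end of the path.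

The whole step carries a reaction energy in electronic energy between the minima at the two ends of the path at B3LYP-D3(BJ)/def2-SVP in the gas phase that comes to -69.0 kcal/mol.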